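Start with the frontier orbitals of the two molecules, which need names for that: partner A is `C/[CH:3]=[N+:7]1/CCC(=O)[N-:9]1`, which bears C3, N7 and N9, and partner B is `[CH2:6]=[O:5]`, which bears O5 and C6. As a ground rule for the energies from here on, unless something else is named, barriers are counted from the separated molecules and given in free energy (harmonic, 1 M), in the gas phase, at PBE0-D3(BJ)/def2-SVP//B3LYP-D3(BJ)/def2-SVP. The calculation places the HOMO of partner A at -6.0 eV at B3LYP-D3(BJ)/def2-SVP and the LUMO of partner A at -1.4 eV at B3LYP-D3(BJ)/def2-SVP. Partner B has the HOMO of partner B at -7.4 eV at B3LYP-D3(BJ)/def2-SVP and the LUMO of partner B at -1.3 eV at B3LYP-D3(BJ)/def2-SVP. Which pairing of a filled orbital with an empty one has the smaller gap? The gap from the HOMO of partner B to the LUMO of partner A at B3LYP-D3(BJ)/def2-SVP, 6.0 eV, is larger than the gap from the HOMO of partner A to the LUMO of partner B at B3LYP-D3(BJ)/def2-SVP, 4.7 eV.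

Now the drawing, with the reacting atoms labelled: `C/[CH:3]=[N+:7]1/CCC(=O)[N-:9]1.[CH2:6]=[O:5]>>C[C@H:3]1[N:7]2CCC(=O)[N:9]2[O:5][CH2:6]1`. As drawn, from left to right, this step is a 1,3-dipolar cycloaddition of an azomethine imine to a carbonyl group. This way round is one of two ways in which these two partners could add; calculation alone does not settle which way such partners take in an experiment.

Partner A is built on a five-membered ring. That ring holds N7 and N9, bonded to each other. N7 carries the positive charge and a double bond to C3, and C3 bears a methyl group and one hydrogen. N9 carries the negative charge and sits next to the ring carbonyl group. Partner B has C6 doubly bonded to O5, with two hydrogens on C6. Two new bonds have to form, C3-C6 and N9-O5. Nothing breaks outright: C3-N7 drops to a single bond, and C6-O5 drops to a single bond. The product is a pair of five-membered rings that share the nitrogen-nitrogen bond. Do the two new bonds grow at one pace, or does one run ahead? Which partner gives up electrons, and what does it cost to bend each one into shape?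

The optimised transition state has 1.75 Å for C3-C6 and 2.16 Å for N9-O5 at the transition state. The finished ring has a C3-C6 distance of 1.57 Å at the product end of the path and an N9-O5 distance of 1.52 Å. For the next questions, the charges are IAO charges and the bond orders are of Wiberg's kind, in the IAO basis, at B3LYP-D3(BJ)/def2-SVP. How far has each new bond come? C3-C6 has covered 73% of the way to its product bond order at the transition state, and N9-O5 has covered 34% of the way to its product bond order. Along the path C3-C6 changes before N9-O5. Along the path the bonds change in one stage, and the transition state is central. What motion carries the structure over the top? The saddle point has a single imaginary frequency of 230i cm-1. Of the stretching of the two forming bonds in the imaginary mode, C3-C6 makes up 49%.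

Which way do the electrons go? Partner A has given up 0.31 e of charge at the transition state, and partner B has taken up 0.31 e of charge at the transition state. What does the bending cost each partner? The electronic distortion energy of partner A at B3LYP-D3(BJ)/def2-SVP in the gas phase, 29.8 kcal/mol, is larger than that of partner B, 21.6 kcal/mol. Set against this stands an electronic interaction energy of -36.4 kcal/mol between the two distorted partners at the transition state at B3LYP-D3(BJ)/def2-SVP in the gas phase.

How high is the climb? The calculation arrives at a barrier that comes to 25.4 kcal/mol above the separated molecules, in free energy (harmonic, 1 M) at PBE0-D3(BJ)/def2-SVP//B3LYP-D3(BJ)/def2-SVP in the gas phase. And where does the step end? The balance of the two sides is a reaction energy that comes to 18.7 kcal/mol between the separate, relaxed molecules of the two sides, in free energy (harmonic, 1 M) at PBE0-D3(BJ)/def2-SVP//B3LYP-D3(BJ)/def2-SVP in the gas phase.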